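`CO[C:7]1=[CH:4][CH:3]=[CH:1]C1.N#C[C:5]#[C:6]C#N>>CO[C@:7]12C[C@H:1]([CH:3]=[CH:4]1)[C:6](C#N)=[C:5]2C#N`

`C[C:7]1=[CH:4][CH:3]=[CH:1]C1.N#C[C:5]#[C:6]C#N>>C[C@@:7]12C[C@@H:1]([CH:3]=[CH:4]1)[C:6](C#N)=[C:5]2C#N`

Read from left to right, both reactions drawn here are of one class: each is a Diels-Alder reaction with an alkyne as the dienophile.

The methoxy member and the methyl member use the same alkyne partner and the same ring skeleton. The partner is dicyanoacetylene: a C5-C6 triple bond with a cyano group on each of its two carbons. The ring is a cyclopentadiene, with double bonds at C7-C4 and C3-C1, the single bond C4-C3 between them, and a methylene carbon closing the five-membered ring between C1 and C7. That makes C7 and C1 the two ends of the diene.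

Two new bonds form: C7-C5 and C1-C6. No bond breaks. C7-C4 and C3-C1 each drop to a single bond, C4-C3 rises to a double bond, and the C5-C6 triple bond drops to a double bond.

The one change is the group on C7. The methoxy member has a methoxy group there, attached through its oxygen; the methyl member has a methyl group, attached through its carbon. C7 is a reacting atom, so the group sits directly on a carbon that gains a bond.

Each product is a bicycle with C7 and C1 as bridgeheads. The old ring methylene is now a one-carbon bridge, C4-C3 is one two-carbon bridge, and C5-C6, still bearing both cyano groups, is the other.

A gap is called only where it is larger than 1.0 kcal/mol; every barrier below is computed at B3LYP-D3(BJ)/def2-SVP in the gas phase; one set of geometries, from B3LYP-D3(BJ)/def2-SVP, serves both kinds of energy, and the harmonic frequencies come from there too; either member's barrier starts from the separated molecules; a zero-point-corrected energy holds the electronic energy and the zero-point energy of the harmonic vibrations.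

In electronic energy, the methoxy member has a barrier of 2.2 kcal/mol and the methyl member one of 4.4 kcal/mol: the methoxy member has the lower one, by 2.2 kcal/mol.

The methoxy member's barrier stands at 3.3 kcal/mol and the methyl member's at 5.6 kcal/mol in the zero-point-corrected energy: the methoxy member has the lower one, by 2.3 kcal/mol.

Between electronic energy and the zero-point-corrected energy the two barriers move by +1.1 kcal/mol (the methoxy member) and +1.2 kcal/mol (the methyl member); the gap between the two, counted as the methyl member's barrier less the methoxy member's, changes from +2.2 kcal/mol to +2.3 kcal/mol, by 0.1 kcal/mol.

Taking the counted pairs of the class together, 67 pairs of 89 reactions, a barrier's move has a median size of 1.1 kcal/mol, a gap's move one of 0.1 kcal/mol, and eight of ten gaps move by no more than 0.3 kcal/mol; counted over the 44 pairs whose gap is called in electronic energy: the same order in the zero-point-corrected energy in 44, the other order in none, too close to call in none; the count holds this pair too.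

For a further pair of this class, the gap in electronic energy carries over to the zero-point-corrected energy as it is, within 0.3 kcal/mol in eight cases of ten; a single barrier is another matter: its median move, 1.1 kcal/mol, is at least twice the gap's, 0.1 kcal/mol; what is counted is how the change of the kind of energy carries through a pair, not the error of the harmonic treatment.

With 0.1 kcal/mol, the move of this pair's gap lies within the 0.3 kcal/mol that eight of ten keep; and the order stands: the lower barrier is the methoxy member's in electronic energy and in the zero-point-corrected energy.

How often such an estimate holds was counted on some computed cases of the class; for further cases it may hold less often.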